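The forecaster saw the two drawn structures, the list of changing bonds, the level and the medium, and no number from the calculation. The reactant `C=[C:2]=[C:3](C)[C:7](C)(N)[OH:9]` is an allene whose central carbon is C2. C3 carries a methyl group and is bonded to C7, and C7 holds a methyl group, an amino group and the hydroxyl oxygen O9. In the product `C=[C:2]([OH:9])/[C:3](C)=[C:7](/C)N` the hydroxyl group sits on C2. Between the two pictures C2-O9 forms and C7-O9 breaks, C2-C3 drops to a single bond and C3-C7 rises to a double bond. The four atoms C2, C3, C7 and O9 make up the ring of the transition state.

The forecaster reasoned that the amino group on C7 would feed its lone pair toward that carbon as the carbon-oxygen bond stretches, and that this would make the loosening of the old bond cheaper than at a plain alkyl carbon. The forecaster judged the central allene carbon to be a willing acceptor for the migrating oxygen. It was also expected that a four-centre shift of this kind would be geometrically awkward, so the forecaster thought that the barrier would stay appreciable even with that push and pull. For the geometry, the forecaster pictured both carbon-oxygen contacts as stretched to nearly the same length, and it guessed that the breaking bond would be the slightly shorter of the two. In the forecaster's view such a geometry should count as central.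

The geometry of the saddle point comes next. The calculation gives C2-O9 at 1.79 Å and C7-O9 at 1.96 Å at the transition state. How much bonding these distances hold is a matter of bond orders, and the bond orders are of Wiberg's kind, in the IAO basis and the charges are IAO charges, at B3LYP-D3(BJ)/def2-SVP on the data set's geometries. At the four-membered ring the calculation finds a C2-O9 bond order of 0.51 at the transition state and a C7-O9 bond order of 0.40. On how much of its change each has made: C2-O9 stands at 49% of its change in bond order, and C7-O9 stands at 57% of its change in bond order. For the pair, the two forming and breaking bonds have made 53% of their change in bond order on average, and the calculation assigns a synchronicity of 0.92 at the transition state. The carbon skeleton shows a C2-C3 bond order of 1.57 at the transition state and a C3-C7 bond order of 1.04. The charges at the ring atoms come out as -0.59 e on O9, 0.33 e on C7 and 0.17 e on C2.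

With the geometry in hand the question turns to the height of the saddle point, and here barriers are counted from the reactant as the data set optimised it on its own; unless something else is named they are given in electronic energy, in the gas phase, at B3LYP-D3/TZVP. The energies are the RGD1 data set's own, at B3LYP-D3/TZVP; the set assigned the saddle point to this reaction with a trained classifier and reports no path followed from it at a DFT level; bond orders and charges are ours, at B3LYP-D3(BJ)/def2-SVP on the data set's geometries. For the forward step the calculation gives a barrier of 50.6 kcal/mol in electronic energy at B3LYP-D3/TZVP in the gas phase (above the reactant as the data set optimised it on its own). The balance between the two sides is a reaction energy of -16.7 kcal/mol in electronic energy at B3LYP-D3/TZVP in the gas phase (between the molecules of the two sides, each as the data set optimised it on its own). For the back reaction the calculation gives a 67.3 kcal/mol reverse barrier in electronic energy at B3LYP-D3/TZVP in the gas phase (above the product as the data set optimised it on its own).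

The guesses can now be held against these values one by one. On the height of the saddle point: the blind forecast of 33.0 kcal/mol for the barrier in electronic energy at B3LYP-D3/TZVP in the gas phase (above the reactant as the data set optimised it on its own) came out 17.6 kcal/mol too low. On the new carbon-oxygen contact: the blind forecast of 2.05 Å for C2-O9 at the transition state came out 0.26 Å too long. On the old one: the forecast of 1.95 Å for C7-O9 came out 0.01 Å too short, which counts as a hit. On the position of the saddle point between the two sides: the blind forecast that the transition state would be central holds: the transition state is central.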